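On seeing `C[C:9]1=[NH+:4][N-:6]C[C@@H:8]1[C:7](=O)O` beside `C[C:9]1=[CH:8]C[N:6]([C:7](=O)O)[NH:4]1`, the forecaster thought of an intramolecular acyl transfer. The drawn structures set the frame. The reactant is a five-membered ring in which N6 carries a formal negative charge and its neighbour N4 a formal positive charge and a hydrogen. C8 bears the carboxyl group through C7, and one methylene carbon separates C8 from N6. In the product the carboxyl group stands on N6 and both formal charges are gone. N6-C7 forms and C7-C8 breaks, and the reacting atoms form a ring of four atoms at the transition state.

The forecaster reasoned that an anionic nitrogen would be a strong nucleophile toward an acyl carbon kept within reach. It reasoned that bonding to the nitrogen could begin while the old bond to carbon was still largely intact. The charge building up on C8 was expected to pass into the neighbouring iminium unit, which should collapse to the neutral enamine-type double bond of the product. The forecaster judged that turning a charge-separated species into a neutral one would release much energy, and it thought that this should pull the transition state toward the reactant side. The forecaster argued that the four-centred passage of the acyl carbon would keep the barrier from being small. The barrier was therefore expected to be moderate. Both partial bonds were expected to be stretched to nearly equal lengths. The forecaster concluded from that near equality that the position of the transition state would be central.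

The geometry of the saddle point comes next. The new bond starts as a contact across the ring and ends, by the calculation, with N6-C7 measuring 1.36 Å at the product end of the path. Between these ends the calculation gives N6-C7 measuring 2.01 Å at the transition state. On this length, the forecast of 2.05 Å for N6-C7 is 0.04 Å longer than the calculated value and counts as a hit. The bond that the carboxyl group gives up begins with C7-C8 measuring 1.53 Å at the reactant end of the path, and the calculation places C7-C8 measuring 1.99 Å at the transition state. On this second length, the forecast of 1.95 Å for C7-C8 is 0.04 Å shorter than the calculated value and counts as a hit.

Lengths alone leave open how much bonding each contact carries. For that question, the bond orders are of Wiberg's kind, in the IAO basis and the charges are IAO charges, at B3LYP-D3(BJ)/def2-SVP. The calculation assigns a bond order of 0.43 for N6-C7 at the transition state and a bond order of 0.47 for C7-C8. Set against the whole change of each bond, N6-C7 stands at 35% of its change in bond order, and C7-C8 stands at 50% of its change in bond order. For the pair, on average the two forming and breaking bonds stand at 43% of their change in bond order. The rest of the ring takes part as well, with a bond order of 1.28 for C9-C8 and a bond order of 1.37 for N4-C9. The calculation also gives a synchronicity of 0.83 at the transition state, and along the path the bonds change in one stage. On the position of the saddle point along the path, the blind forecast that the transition state would be central holds: this is a central transition state.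

The remaining question is the height of the climb. As a convention, energies are given in electronic energy at ωB97M-V/def2-TZVP//B3LYP-D3(BJ)/def2-SVP in the gas phase, unless something else is named, and a barrier is counted from the minimum at the reactant end of the path. Across the whole step the calculation finds a -23.1 kcal/mol reaction energy in electronic energy between the minima at the two ends of the path at ωB97M-V/def2-TZVP//B3LYP-D3(BJ)/def2-SVP in the gas phase. For the passage through the four-membered arrangement it gives a barrier in electronic energy above the minimum at the reactant end of the path at ωB97M-V/def2-TZVP//B3LYP-D3(BJ)/def2-SVP in the gas phase that comes to 30.9 kcal/mol. On this energy, the blind forecast of 22.0 kcal/mol for the barrier in electronic energy above the minimum at the reactant end of the path at ωB97M-V/def2-TZVP//B3LYP-D3(BJ)/def2-SVP in the gas phase lies 8.9 kcal/mol under the calculated value.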